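The reactant `O=[c:4]1[o:6][n:5][c:1]([CH2:3]c2ccoc2)[o:2]1` is built on a five-membered ring. In that ring, C4 stands between the oxygens O2 and O6 and carries a carbonyl oxygen outside the ring. C1 stands between O2 and N5 and bears the methylene carbon C3, whose other heavy neighbour is a carbon of a furan ring, one not adjacent to the furan oxygen. N5 has O6 and C1 as its neighbours and carries no substituent. The reaction as drawn is `O=[c:4]1[o:6][n:5][c:1]([CH2:3]c2ccoc2)[o:2]1>>O=[C:4]=[O:6].c1cc([CH2:3][N:5]=[C:1]=[O:2])co1`. The step drawn here, read from left to right, is a loss of carbon dioxide from a dioxazolone to an isocyanate (the Lossen type). One product, `O=[C:4]=[O:6]`, is made up of C4, O6 and the carbonyl oxygen. The other, `c1cc([CH2:3][N:5]=[C:1]=[O:2])co1`, holds the chain C3, N5, C1, O2, with the furan ring on C3. One bond is new on the product side: C3-N5. Three bonds are gone: C3-C1, N5-O6 and C4-O2. C3 passes from C1 to N5. Cleavage of C4-O2 and N5-O6 opens the ring at two places and divides its atoms between the two products. C1-O2 rises to a double bond. O6-C4 rises to a double bond as well, and C4 has two oxygens as its sole neighbours on the product side. The comparison is of electronic energies in the gas phase; one set of geometries, optimised at B3LYP-D3(BJ)/def2-SVP, serves both levels; a reaction energy is the difference between the separate, relaxed molecules of the two sides. This step's reaction energy is -41.9 kcal/mol at B3LYP/def2-SVP and -38.8 kcal/mol at B3LYP-D3(BJ)/def2-SVP, a shift of +3.1 kcal/mol. Among the 256 steps counted for this class, the same change of level shifts the reaction energy by +3.5 kcal/mol in the median, by +3.2 kcal/mol to +4.2 kcal/mol in eight of ten; among those counted, this step lies under that span. As to a further step of the class, the reaction energy at B3LYP-D3(BJ)/def2-SVP is estimated as the one at B3LYP/def2-SVP plus 3.5 kcal/mol, allowing 0.7 kcal/mol, as far as that span reaches from the median; the margin is on the shift between the two levels alone, not on how accurate either level is. Worked on this step, -41.9 kcal/mol plus 3.5 kcal/mol makes -38.4 kcal/mol; at B3LYP-D3(BJ)/def2-SVP the calculation gives -38.8 kcal/mol; the difference, 0.4 kcal/mol, is inside the margin; a step beyond the span's end nearer the median can still lie inside the margin, which is the span's longer side.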